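Next to the reacting atoms of `N#C[C:8]1=[C:2](C#N)[C@H:1]2[CH2:7][CH2:4][C@@H:3]1[CH:9]=[C:6]2c1ccco1>>N#C[c:8]1[c:2](C#N)[cH:1][c:6](-c2ccco2)[cH:9][cH:3]1.[CH2:7]=[CH2:4]` stand two cyano groups and a furan ring. The reactant is a carbon framework in which C1 and C3, each carrying one hydrogen, are joined through three two-carbon chains. One chain runs through C2 and C8, which share a double bond and each bear a cyano group. A second runs through C6 and C9, which share the other double bond; C6, bonded to C1, bears the furan ring through a carbon next to the furan oxygen, and C9, bonded to C3, bears one hydrogen. The third chain consists of the methylene groups C7 and C4, with C7 on C1 and C4 on C3. In the reaction C1-C7 breaks and C3-C4 breaks, and C4-C7 rises to a double bond, so that this chain leaves as ethene. C1-C2, C1-C6, C8-C3 and C3-C9 gain double-bond character, while C2-C8 and C9-C6 lose part of theirs. The other product contains a new benzene ring of six carbon atoms. In that ring C1 and C3 each bear one hydrogen and have two ring neighbours.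

We have computed 34 reactions of this reaction's class ourselves and counted them into a card (a summary in numbers, counted over reactions of one class); as drawn, each of them is a retro-Diels-Alder loss of an alkene from a bicyclooctadiene to an arene; these reactions all start from a bicyclooctadiene with cyano groups on both carbons of one double bond and a group on the other double bond. At ωB97M-V/def2-TZVP//B3LYP-D3(BJ)/def2-SVP in the gas phase, all energies are electronic; a barrier counts from the minimum at the reactant end of the path. The barriers on the card centre on a median of 36.8 kcal/mol and, for eight of ten, stay between 36.2 kcal/mol and 37.2 kcal/mol. Estimating each member by the median of all the others gives a mean absolute error of 0.4 kcal/mol, and 100% of the members come out within two kcal/mol. For this reaction the estimate, the median of the other members, is 36.8 kcal/mol. Computed, this reaction's barrier comes to 37.0 kcal/mol. The range of eight in ten of the card's barriers has this one inside it. Estimate and calculation lie 0.2 kcal/mol apart, the estimate too low; on the mean the card errs by 0.4 kcal/mol, so this miss is the smaller. The card tells the two breaking bonds by their length: in each of its reactions the shorter one and the longer one; at the saddle point, in eight of ten of the card's reactions the shorter breaking bond (C1-C7 here) measures between 2.08 Å and 2.11 Å; the card's estimate is 2.10 Å, the calculated length 2.08 Å; in eight of ten of the card's reactions the longer breaking bond (C3-C4 here) measures between 2.12 Å and 2.16 Å; the card's estimate is 2.13 Å, the calculated length 2.15 Å.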